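Bonds to be made and broken, named by atom label, are read from the drawing: `CC(=O)[C:9]#[N+:6][S-:2].CC[C:8](C1CC1)=[O:5]>>CC[C@@:8]1(C2CC2)[S:2][N:6]=[C:9](C(C)=O)[O:5]1`. The step drawn here, read from left to right, is a 1,3-dipolar cycloaddition of a nitrile sulfide to a carbonyl group. Two bonds have to be made: C9-O5 joins the nitrile carbon to the carbonyl oxygen, and S2-C8 joins the sulfur to the carbonyl carbon. No atom pair comes apart outright: C9-N6, triple as drawn in the nitrile sulfide `CC(=O)[C:9]#[N+:6][S-:2]`, is double in the product `CC[C@:8]1(C2CC2)[O:5][C:9](C(C)=O)=[N:6][S:2]1`, and O5-C8 drops to a single bond. N6 carries the formal positive charge of the reactant and S2, bonded to N6, the formal negative one; the product carries neither. C9 also bears an acetyl group. In the ketone `CC[C:8](=[O:5])C1CC1`, C8 bears an ethyl group and a cyclopropyl group besides O5. The ring of the product has five members, in the order O5, C8, S2, N6, C9. C8 carries four different substituents there, and the product is drawn as one enantiomer at that centre. The zero of every barrier is the separated molecules; one level serves throughout, B3LYP-D3(BJ)/def2-SVP, and the energies are electronic; a solvent model enters by single points alone, on the geometries optimised in the gas phase. The barrier of this step is 4.3 kcal/mol in the gas phase, 7.8 kcal/mol in a conductor-like polarizable continuum model of acetonitrile: the change of medium shifts the barrier by +3.5 kcal/mol. With 49 steps of this class counted, the same change of medium shifts the barrier by +3.8 kcal/mol in the median, and by +2.1 kcal/mol to +5.4 kcal/mol in eight of ten; this step is one of the counted; it lies within that span. As for a further step of this class, add 3.8 kcal/mol to its barrier in the gas phase to estimate the one in the conductor-like model of acetonitrile, the margin being 1.7 kcal/mol, the farthest that the span runs from its median; the margin speaks of the shift alone and leaves open whether the continuum model is right. With this step's own numbers the rule reads 4.3 kcal/mol plus 3.8 kcal/mol, or 8.1 kcal/mol; in the conductor-like model of acetonitrile the calculation finds 7.8 kcal/mol; the gap, 0.3 kcal/mol, lies inside the margin; without the 3.8 kcal/mol of the rule the gap is 3.5 kcal/mol.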